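I start with the drawing that the forecaster saw: `c1(cccc[c:3]1[CH:7]=[CH2:4])-c1oc(C)c(n1)N1[C@H](CC(c2ccccc2C(F)(F)F)=N1)N1CCc2ccccc2C1.C1CC[CH:8]CC1>>c1cc(C(F)(F)F)c(C2C[C@H](N3Cc4ccccc4CC3)N(N=2)c2nc(oc2C)-c2cccc[c:3]2[CH:7][CH2:4][CH:8]2CCCCC2)cc1`. Its opening thought: the step should be clearly exothermic. An early transition state should go with that, and the new bond should be long there. I note that and go on.

Next comes the substituent. The forecaster judged the oxazole at the ortho position a weakly withdrawing group. That group should give small polar assistance. The forecaster expected the same group to twist the vinyl group partly out of the ring plane. That twist would cost a little conjugation. So two small effects would pull against each other.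

Now the big substrate. The forecaster reasoned that the radical must give up a dispersion contact with the large framework. That loss should raise the electronic barrier. The forecaster reasoned that the associated partners would pay a small entropy penalty. Tightening of the soft modes should add a bit more. It guessed one value for the barrier and one for C4-C8 at the saddle. I have both guesses fixed. Now I can check them.

I read the drawing for myself. C7 is bonded to the ring carbon C3 and to the methylene carbon C4. C8 is the radical carbon of the cyclohexyl ring. C4-C8 forms. C4-C7 falls to a single bond. That is the whole drawn change.

What happens here is an addition of a carbon radical to the methylene end of a vinyl arene.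

I need my ground rules. For all that comes, the measure is gas-phase free energy (1 atm, 298 K, Grimme's treatment of low modes), from the complex of both partners. OrbMol v2 (a neural network potential) provided both energies and geometries.

I begin with the alkene bond. The calculation yields C4-C7 at 1.33 Å at the reactant end, then a C4-C7 distance of 1.35 Å at the saddle point, then a C4-C7 distance of 1.49 Å at the end of the path. I take the bond to the ring carbon next. Here I find C7-C3 at 1.48 Å at the start of the path, then a C7-C3 distance of 1.46 Å at the transition state, then a C7-C3 distance of 1.40 Å at the path's product end.

Now the energies. This step carries a -23.1 kcal/mol reaction energy, between the minima at either end. The climb comes out as a 10.7 kcal/mol barrier. The blind forecast of 8.5 kcal/mol for the barrier proved 2.2 kcal/mol too low. The start is one located arrangement of the partners, in one conformer, which need not be the lowest.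

One bond remains, the new one. The product has a C4-C8 length of 1.54 Å in the path's last minimum. The saddle point has C4-C8 measuring 2.33 Å at the transition state. The forecast of 2.33 Å for C4-C8 proved right to the printed digit. The potential was built to copy ωB97M-V/def2-TZVPD.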